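For the step `CC[C:5]1=[CH:9][CH:4]=[CH:8]C1.COC(=O)C[CH:7]=[O:6]>>CC[C@:5]12C[C@H:8]([CH:4]=[CH:9]1)[C@@H:7](CC(=O)OC)[O:6]2`, how high is the barrier, and which kinds of energy can be quoted for it?

C5 carries the ethyl group and belongs to a five-membered ring with C9, C4, C8 and one methylene carbon. C8 is the other end of the diene, whose double bonds are C9-C5 and C8-C4. In the aldehyde, C7 bears one hydrogen and O6 is the carbonyl oxygen. A methylene links C7 to the methyl ester group. Two bonds form, C8-C7 and C5-O6. C8-C4 drops to a single bond, C9-C5 drops to a single bond, C7-O6 drops to a single bond, and C4-C9 rises to a double bond.

As drawn, from left to right, this step is a hetero-Diels-Alder reaction of a diene with a heterodienophile.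

The forecaster reasoned that a strong carbon-oxygen double bond and a mediocre orbital match with a hydrocarbon diene would make the aldehyde a poor partner. The forecaster assumed that the unconjugated ester group would help only mildly. The diene locked in its ring should help, but the ethyl group on C5 should hinder C5-O6. For the energy of the whole step, the forecaster reasoned that two pi bonds would give way to two sigma bonds. It expected the strong carbon-oxygen pi bond and the bicyclic product to leave the step only moderately downhill.

Now the barrier itself. Unless something else is named, barriers are counted from the separated molecules and given in electronic energy, in the gas phase, at ωB97M-V/def2-TZVP//B3LYP-D3(BJ)/def2-SVP. This step's numbers are for its exo transition state, which lies above the endo one. The saddle point has a barrier of 16.8 kcal/mol above the separated molecules, in electronic energy at ωB97M-V/def2-TZVP//B3LYP-D3(BJ)/def2-SVP in the gas phase. The blind forecast of 27.0 kcal/mol for the barrier in electronic energy above the separated molecules at ωB97M-V/def2-TZVP//B3LYP-D3(BJ)/def2-SVP in the gas phase came out 10.2 kcal/mol too high.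

Zero-point vibration brings a barrier of 19.2 kcal/mol above the separated molecules, in electronic energy with zero-point energy at ωB97M-V/def2-TZVP//B3LYP-D3(BJ)/def2-SVP in the gas phase. Next comes a barrier of 18.4 kcal/mol above the separated molecules, in enthalpy at ωB97M-V/def2-TZVP//B3LYP-D3(BJ)/def2-SVP in the gas phase. The free-energy count gives a barrier of 32.5 kcal/mol above the separated molecules, in free energy (harmonic, 1 atm) at ωB97M-V/def2-TZVP//B3LYP-D3(BJ)/def2-SVP in the gas phase.

The treatment of low modes after Grimme gives each vibration an entropy between that of a harmonic oscillator and that of a free rotor, the softer the vibration the closer to the rotor, while zero-point energy and enthalpy stay harmonic. That treatment gives a barrier of 33.4 kcal/mol above the separated molecules, in free energy (low modes after Grimme, 1 atm) at ωB97M-V/def2-TZVP//B3LYP-D3(BJ)/def2-SVP in the gas phase.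

With the other standard state, the harmonic count stands at a barrier of 30.6 kcal/mol above the separated molecules, in free energy (harmonic, 1 M) at ωB97M-V/def2-TZVP//B3LYP-D3(BJ)/def2-SVP in the gas phase. The same change of standard state, applied to the low modes after Grimme, brings a barrier of 31.5 kcal/mol above the separated molecules, in free energy (low modes after Grimme, 1 M) at ωB97M-V/def2-TZVP//B3LYP-D3(BJ)/def2-SVP in the gas phase.

The path closes with a reaction energy of -9.4 kcal/mol between the minima at the two ends of the path, in electronic energy at ωB97M-V/def2-TZVP//B3LYP-D3(BJ)/def2-SVP in the gas phase. The same two minima show a reaction energy of -3.9 kcal/mol between the minima at the two ends of the path, in electronic energy at B3LYP-D3(BJ)/def2-SVP in the gas phase. The separate molecules show a reaction energy of -16.1 kcal/mol between the separate, relaxed molecules of the two sides, in electronic energy at ωB97M-V/def2-TZVP//B3LYP-D3(BJ)/def2-SVP in the gas phase. The blind forecast of -17.0 kcal/mol for the reaction energy in electronic energy between the separate, relaxed molecules of the two sides at ωB97M-V/def2-TZVP//B3LYP-D3(BJ)/def2-SVP in the gas phase came out 0.9 kcal/mol too low, which counts as a hit.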